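`C[C:8](C)([CH:2]=O)[C:7](=O)[CH2:1]N`

A ring of four atoms, C1, C2, C8 and C7, holds every bond change at the saddle point of this step: `C[C:8](C)([CH:2]=O)[C:7](=O)[CH2:1]N>>C[C:8](C)=[C:7]=O.N[CH2:1][CH:2]=O`. The class of this step gathers steps that start from one molecule, drawn from two public data sets and recomputed at one level, in each of which, as here, a carbon-carbon bond forms, two carbon-carbon bonds break and a carbon-carbon single bond becomes a double bond. The class takes in which changing bonds share an atom and leaves out all else in a structure; in size the members go up to 10 non-hydrogen atoms. The reactant `C[C:8](C)([CH:2]=O)[C:7](=O)[CH2:1]N` is a ketone and an aldehyde in one open-chain molecule. Its quaternary carbon C8 carries two methyl groups, the aldehyde carbon C2 and the ketone carbon C7. C7 bears the ketone oxygen and is joined on its other side to the methylene carbon C1, and C1 bears a primary amino group. C2 bears the aldehyde oxygen and one hydrogen, and it has no bond to C1 in the reactant. C1-C2 forms between the methylene carbon and the aldehyde carbon. C8-C2 breaks, parting the aldehyde carbon from the quaternary carbon, and C1-C7 breaks, parting the methylene carbon from the ketone carbon. C8-C7 rises to a double bond. Two molecules result: dimethylketene `C[C:8](C)=[C:7]=O`, in which C7 now bears C8 and its oxygen alone, and aminoacetaldehyde `N[CH2:1][CH:2]=O`, in which C1 now bears the amino group and C2, and C2 bears C1 in place of C8. The two barriers told here count from the minimum at the reactant end of the path; in this class one molecule passes through the saddle point; all at B3LYP-D3(BJ)/def2-SVP in the gas phase, the geometries and harmonic frequencies too. The zero-point energy is the vibrational energy left at absolute zero; the saddle point's share less the starting point's is added to the electronic barrier. This step's barrier is 75.8 kcal/mol in electronic energy and 73.3 kcal/mol with zero-point energy: a correction of -2.5 kcal/mol. Counted over 406 of the class's steps, the correction has a median of -2.8 kcal/mol; the middle four fifths reach from -3.8 kcal/mol to -2.0 kcal/mol; the step told here lies inside that range. The rule to carry over: electronic barrier less 2.8 kcal/mol gives the barrier with zero-point energy, within 1.0 kcal/mol for at least four in five counted steps. Applied here the rule yields 73.0 kcal/mol, the calculation 73.3 kcal/mol; that leaves 0.3 kcal/mol, which is inside the margin.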